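`c1ccc([N-:1][N+:4]#[CH:5])cc1.C[CH:8]=[CH2:6]`

On the page, a phenyl ring sits on N1 and a methyl group sits on C8 in `c1ccc([N-:1][N+:4]#[CH:5])cc1.C[CH:8]=[CH2:6]>>C[C@H:8]1[CH:5]=[N:4][N:1](c2ccccc2)[CH2:6]1`. As drawn, from left to right, this step is a 1,3-dipolar cycloaddition of a nitrile imine to an alkene. The nitrile imine is a chain of three atoms, N1, N4 and C5, with the phenyl ring at the N1 end and a hydrogen at the C5 end. N1 carries the formal minus charge and N4 carries the formal plus charge. The alkene is propene: C8 bears the methyl group and one hydrogen, and C6 is the methylene end of the double bond. Two bonds form, C5-C8 and N1-C6. The C8-C6 double bond drops to a single bond. The C5-N4 bond is drawn triple in the nitrile imine and double in the product. The product carries no formal charges, and its ring has five atoms, running N1, N4, C5, C8, C6. In that ring, C8 is a stereocentre drawn as one configuration.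

One level serves throughout, B3LYP-D3(BJ)/def2-SVP, and the energies are electronic; every structure stays as optimised in the gas phase; a solvent model changes the energy alone; as its zero a barrier has the separated molecules. This step's barrier stands at 4.6 kcal/mol in the gas phase and at 6.2 kcal/mol in a conductor-like polarizable continuum model of acetonitrile, a shift of +1.6 kcal/mol with the change of medium. Looking at all 217 counted steps of this class, this change of medium moves the barrier by +2.2 kcal/mol in the median; +1.4 kcal/mol to +3.0 kcal/mol covers eight of ten steps; this step, itself counted, lies within that span. Turning to a further step of this class, add 2.2 kcal/mol to its barrier in the gas phase to estimate the one in the conductor-like model of acetonitrile, plus or minus 0.8 kcal/mol (so far does the span reach from its median); no error of a continuum model is in that margin, only the spread of the shift. Carried out on this step, the rule gives 4.6 kcal/mol plus 2.2 kcal/mol, that is 6.8 kcal/mol; in the conductor-like model of acetonitrile the calculation finds 6.2 kcal/mol; the two lie 0.6 kcal/mol apart, inside the margin; the barrier in the gas phase, left as it is, lies 1.6 kcal/mol from the value computed in the conductor-like model of acetonitrile.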